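In the reaction `O=[C:5]=[CH:6]Br.C1C[CH:1]=[CH:4]1>>O=[C:5]1[C@H:6](Br)[C@@H:1]2CC[C@H:4]12`, the ketene carbon C5 carries a doubly bonded oxygen atom and a double bond to C6, and C6 bears a bromine atom and a hydrogen atom. C5 and C6 therefore differ in every substituent. The other partner is a cyclobutene. Its double bond joins C1 and C4, and each of these atoms bears one hydrogen atom and is bonded to a methylene group. The two methylene groups are bonded to each other, which closes the ring. That ring has four members. C1 and C4 are equivalent as drawn, so exchanging their labels leaves the reactant unaltered.

Setting the two sides of the arrow against each other locates every change. In the product, C6 is bonded to C1 and C5 is bonded to C4, so C6-C1 and C5-C4 are the new bonds. Two bonds form in this step. C6-C5 drops to a single bond, and C4-C1 drops to a single bond. Each atom of both reactants is present in the product, and no bond to bromine or to the methylene carbons changes. The oxygen atom remains doubly bonded to C5, which now stands between C6 and C4 as a ketone carbon. C6 now has four single bonds: to bromine, hydrogen, C5 and C1. C1 and C4 each keep their hydrogen atom and their methylene neighbour. Read in the order C5, C6, C1, C4, these atoms make up a new ring. The product is a bicyclic ketone built from two four-membered rings that share one carbon-carbon bond, with the bromine atom on the carbon next to the carbonyl carbon. The shared bond is C4-C1, the former alkene bond. The drawing of the product also fixes the configuration at C6, C1 and C4.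

Energies are electronic, at B3LYP-D3(BJ)/def2-SVP; the barrier is counted from the complex of the two partners; each number in a solvent rests on single points at the gas-phase geometries and is set against the gas phase; 0.5 kcal/mol or less counts as about the same. For this addition the calculation finds a barrier of 26.0 kcal/mol in the gas phase. For acetonitrile, the conductor-like model lowers the barrier by 4.0 kcal/mol; SMD lowers it by 4.2 kcal/mol. For toluene, the conductor-like model lowers the barrier by 2.1 kcal/mol; SMD lowers it by 2.1 kcal/mol. Of the two solvents in the conductor-like model, acetonitrile gives the lower barrier, by 1.9 kcal/mol. The charges are IAO charges. The labelled atoms are the alkene carbons C1 and C4 and the ketene carbons C5 and C6; C6-C1 and C5-C4 form at them, while C6-C5 and C4-C1 each drop to a single bond. The labelled atoms bear 0.33 e less charge, whatever its sign, at the transition state than at the reactant end of the path. Take the 7,221 steps computed alike whose labelled atoms bear over 0.10 e less charge, signs aside, at the transition state: in every 100 of them acetonitrile in the conductor-like model lowers the barrier in 31, leaves it about the same in 37 and raises it in 32; this step is among the 31 with the lower barrier; in SMD acetonitrile lowers this step's barrier.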